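Notes to self on the loss of methane from `[CH3:3][C@@H:8]([OH:7])[C@H]1CCO1`. On seeing the structures, the forecaster thought of a four-centre elimination without radicals. The drawn change is quickly told. H7 sits on O7, O7 sits on C8, and C8 carries the methyl carbon C3. In the products the former H7 is attached to C3, giving `C`, and C8 is the aldehyde carbon of `O=C[C@H]1CCO1`. The labelled reaction is `C1C[C@H]([C@H:8]([OH:7])[CH3:3])O1>>[CH4:3].C1C[C@H]([CH:8]=[O:7])O1`. So O7-H7 breaks, C3-C8 breaks, and C3-H7 forms. The oxetane ring on C8 has four atoms and is drawn the same on both sides.

Now the reasoning toward the guesses. The forecaster pictured the hydrogen moving in a proton-like way across a ring made of O7, H7, C3 and C8. It reasoned that such an arrangement would give poor orbital overlap, since the hydrogen would have to bridge an oxygen and a carbon that sit close to each other in the chain. The forecaster argued that the carbon-carbon bond to be cleaved should be costly to break, and that it would offer nothing in the way of a leaving group. The methyl carbon was expected to be a poor acceptor for the hydrogen, because the forecaster thought that any carbanion-like character on it would go unstabilised. The oxetane ring was expected to act as a spectator. The forecaster assumed that the secondary carbinol carbon would take something off the cost compared with a simple primary alcohol. From all this it expected a very costly step. For the geometry, the forecaster reasoned that C3-C8 should be clearly stretched at the saddle point while the new bond from C3 to H7 would still be long. It judged that both changes would be under way but incomplete, and it guessed a central transition state.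

On to the calculation, geometry before energy. At the saddle point the reacting atoms form a ring of four atoms, and the structure has a single imaginary frequency of 2005i cm-1. The methyl carbon starts out with a C3-C8 distance of 1.53 Å at the reactant end of the path. The optimised saddle point has a C3-C8 distance of 1.95 Å at the transition state. The forecast of 2.15 Å for C3-C8 is 0.20 Å longer than the calculated value. For the bond that ends up in methane, the same structure shows a C3-H7 distance of 1.36 Å. On this length, the forecast of 1.45 Å for C3-H7 is 0.09 Å longer than the calculated value and counts as a hit. For reference, the finished methane has a C3-H7 distance of 1.10 Å at the product end of the path. The hydroxyl bond goes from an O7-H7 distance of 0.97 Å at the reactant end of the path to an O7-H7 distance of 1.36 Å at the transition state.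

What moves in the imaginary mode? C3-H7 makes up 55% of the stretching of the three forming and breaking bonds in the imaginary mode, and O7-H7 makes up 44% of the stretching of the three forming and breaking bonds in the imaginary mode. By contrast, C3-C8 makes up 1% of the stretching of the three forming and breaking bonds in the imaginary mode.

Next, the cost. A convention to fix beforehand: unless something else is named, an energy here is an electronic energy at ωB97M-V/def2-TZVP on geometries from B3LYP-D3(BJ)/def2-SVP in the gas phase, and a barrier is counted from the minimum at the reactant end of the path. The climb comes out as a barrier in electronic energy above the minimum at the reactant end of the path at ωB97M-V/def2-TZVP//B3LYP-D3(BJ)/def2-SVP in the gas phase that comes to 90.9 kcal/mol. The blind forecast of 84.0 kcal/mol for the barrier in electronic energy above the minimum at the reactant end of the path at ωB97M-V/def2-TZVP//B3LYP-D3(BJ)/def2-SVP in the gas phase lies 6.9 kcal/mol under the calculated value.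

Then the question of how far the bonds have come at the top. For the bookkeeping, the bond orders are of Wiberg's kind, in the IAO basis and the charges are IAO charges, at B3LYP-D3(BJ)/def2-SVP. Bond by bond: C3-H7 has made 30% of its change in bond order at the transition state, O7-H7 has made 74% of its change in bond order, and C3-C8 has made 53% of its change in bond order. Across the set, the three forming and breaking bonds have made 53% of their change in bond order on average. As to where the saddle point lies along the path, the blind forecast that the transition state would be central holds: this is a central transition state.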